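`CC(C)[C@@]1(C)C[C@H:8]2[CH:1]=[CH:7][C@@H:6]1[N:9]=[N:3]2`

How high is the barrier for losing dinitrogen from this bicyclic compound, and how much does that number depend on the level of theory?

Start with the bonds. C8-N3 and N9-C6 are the two that have to break in `CC(C)[C@@]1(C)C[C@H:8]2[CH:1]=[CH:7][C@@H:6]1[N:9]=[N:3]2>>CC(C)[C@@]1(C)C[CH:8]=[CH:1][CH:7]=[CH:6]1.[N:3]#[N:9]`, and the drawing shows no new bond between atoms that were apart. As drawn, from left to right, this step is a retro-Diels-Alder loss of dinitrogen from the bicyclic adduct of an azine and an alkene.

Read the left side slowly. N9 and N3 bridge C6 and C8. A second bridge of two carbons, C1 and C7, joins the same two atoms, with a double bond between them. The third bridge is a methylene group on C8 and, on C6, a ring carbon that carries a methyl and an isopropyl group. With both nitrogen links gone, the carbon skeleton remains as a six-membered ring. On the right side, C8-C1 rises to a double bond, C6-C7 rises to a double bond, and C7-C1 drops to a single bond. N3-N9, drawn double on the left, is drawn triple in the dinitrogen on the right.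

The calculation located the saddle point and the minima on both sides at B3LYP-D3(BJ)/def2-SVP, and each other level below is a single point on those geometries. Two things are open. How high is the saddle point above the reactant at the geometry's own level? And what barrier does each other level assign to these structures?

Unless something else is named, an energy here is an electronic energy at B3LYP-D3(BJ)/def2-SVP in the gas phase, and a barrier is counted from the reactant at its lowest located minimum. At the level of the geometries, the step has a 7.1 kcal/mol barrier in electronic energy above the reactant at its lowest located minimum at B3LYP-D3(BJ)/def2-SVP in the gas phase. The single point on the same basis set gives a 6.7 kcal/mol barrier in electronic energy above the reactant at its lowest located minimum at B3LYP/def2-SVP//B3LYP-D3(BJ)/def2-SVP in the gas phase. Three further single points remain. The first of them comes to a 9.8 kcal/mol barrier in electronic energy above the reactant at its lowest located minimum at M06-2X/6-31G(d)//B3LYP-D3(BJ)/def2-SVP in the gas phase. The second yields a 9.4 kcal/mol barrier in electronic energy above the reactant at its lowest located minimum at M06-2X/6-311+G(d,p)//B3LYP-D3(BJ)/def2-SVP in the gas phase. The third returns a 9.3 kcal/mol barrier in electronic energy above the reactant at its lowest located minimum at M06-2X/def2-TZVP//B3LYP-D3(BJ)/def2-SVP in the gas phase.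

Now the two sides of the equation, taken in the same order of levels. The level of the geometries assigns the step a -34.8 kcal/mol reaction energy in electronic energy between the separate, relaxed molecules of the two sides at B3LYP-D3(BJ)/def2-SVP in the gas phase. Next comes a -40.6 kcal/mol reaction energy in electronic energy between the separate, relaxed molecules of the two sides at B3LYP/def2-SVP//B3LYP-D3(BJ)/def2-SVP in the gas phase. The three remaining single points then give a -33.2 kcal/mol reaction energy in electronic energy between the separate, relaxed molecules of the two sides at M06-2X/6-31G(d)//B3LYP-D3(BJ)/def2-SVP in the gas phase. The second of them has a -37.8 kcal/mol reaction energy in electronic energy between the separate, relaxed molecules of the two sides at M06-2X/6-311+G(d,p)//B3LYP-D3(BJ)/def2-SVP in the gas phase. The third has a -39.7 kcal/mol reaction energy in electronic energy between the separate, relaxed molecules of the two sides at M06-2X/def2-TZVP//B3LYP-D3(BJ)/def2-SVP in the gas phase.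

Back to the barrier, with each single point now set beside the geometry's own level, one at a time. For the same basis set, set against B3LYP-D3(BJ)/def2-SVP, B3LYP/def2-SVP//B3LYP-D3(BJ)/def2-SVP moves the barrier, counted from the reactant at its lowest located minimum, by 0.4 kcal/mol, which counts as about the same, both in electronic energy in the gas phase. Among the remaining three, set against B3LYP-D3(BJ)/def2-SVP, M06-2X/6-31G(d)//B3LYP-D3(BJ)/def2-SVP raises the barrier, counted from the reactant at its lowest located minimum, by 2.7 kcal/mol, both in electronic energy in the gas phase. Next, set against B3LYP-D3(BJ)/def2-SVP, M06-2X/6-311+G(d,p)//B3LYP-D3(BJ)/def2-SVP raises the barrier, counted from the reactant at its lowest located minimum, by 2.3 kcal/mol, both in electronic energy in the gas phase. Finally, set against B3LYP-D3(BJ)/def2-SVP, M06-2X/def2-TZVP//B3LYP-D3(BJ)/def2-SVP raises the barrier, counted from the reactant at its lowest located minimum, by 2.2 kcal/mol, both in electronic energy in the gas phase.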